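`C1CC([C@@H:4]([CH2:9][CH:6]=[CH2:5])[CH:8]=[CH2:1])C1`

Start with the bonds. C5-C1 forms. C9-C4 breaks. Those are the two single bonds that change places. I begin from `C1CC([C@@H:4]([CH2:9][CH:6]=[CH2:5])[CH:8]=[CH2:1])C1` and must arrive at `C1CC(/[CH:4]=[CH:8]/[CH2:1][CH2:5][CH:6]=[CH2:9])C1`.

Now the double bonds. C5-C6 drops to a single bond. C8-C1 drops to a single bond. C6-C9 rises to a double bond. C4-C8 rises to a double bond. I check the chain: C1, C8, C4, C9, C6, C5. Each atom is joined to the next as drawn, and the new bond joins the two ends. At the saddle point the reacting atoms form a ring of six atoms, and its shape is a chair. The cyclobutyl group stays on C4 throughout. C4 is a stereocentre in the reactant and an alkene carbon in the product.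

I fix the geometries. The saddle point and the minima on both sides were optimised at B3LYP-D3(BJ)/def2-SVP. The other levels are single points on those structures.

What do I want to know? How high is the barrier at the geometry's own level? What does each of the other levels make of it? And how far does the number depend on the level named beside it?

One convention before any energy: unless something else is named, an energy here is an electronic energy at B3LYP-D3(BJ)/def2-SVP in the gas phase, and a barrier is counted from the reactant at its lowest located minimum.

Now the barriers, one level after another. In the calculation, with the saddle point and the minima on both sides kept as optimised at B3LYP-D3(BJ)/def2-SVP, the barrier in electronic energy above the reactant at its lowest located minimum in the gas phase comes to 31.4 kcal/mol at B3LYP-D3(BJ)/def2-SVP, 35.2 kcal/mol at M06-2X/def2-TZVP and 37.5 kcal/mol at ωB97M-V/def2-TZVP.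

Next the reaction energies. At the geometry's own level I have a reaction energy in electronic energy between the separate, relaxed molecules of the two sides at B3LYP-D3(BJ)/def2-SVP in the gas phase that comes to -1.7 kcal/mol. The second level gives a reaction energy in electronic energy between the separate, relaxed molecules of the two sides at M06-2X/def2-TZVP//B3LYP-D3(BJ)/def2-SVP in the gas phase that comes to -1.2 kcal/mol. The third has a reaction energy in electronic energy between the separate, relaxed molecules of the two sides at ωB97M-V/def2-TZVP//B3LYP-D3(BJ)/def2-SVP in the gas phase that comes to -0.9 kcal/mol.

Now the shifts of the barrier, in the same order of levels. In electronic energy in the gas phase, the change from B3LYP-D3(BJ)/def2-SVP to M06-2X/def2-TZVP//B3LYP-D3(BJ)/def2-SVP raises the barrier, counted from the reactant at its lowest located minimum, by 3.8 kcal/mol. In electronic energy in the gas phase, the change from B3LYP-D3(BJ)/def2-SVP to ωB97M-V/def2-TZVP//B3LYP-D3(BJ)/def2-SVP raises the barrier, counted from the reactant at its lowest located minimum, by 6.1 kcal/mol.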